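`CCC[C:7]#[N+:4][CH-:1][C:8]1=[C:3]([CH3:5])CCC1>>CCC/[CH:7]=[N:4]/[CH:1]=[C:8]1/CCC[C:3]1=[CH2:5]`

`Clc1cccc([C:7]#[N+:4][CH-:1][C:8]2=[C:3]([CH3:5])CCC2)c1>>Clc1cccc(/[CH:7]=[N:4]/[CH:1]=[C:8]2/CCC[C:3]2=[CH2:5])c1`

One class holds both reactions shown: taken from left to right as drawn, either one is a [1,6] shift of hydrogen from a methyl group, cis to the dipole on the far carbon of the vinyl group, to the nitrile carbon of a C-vinyl nitrile ylide, giving a 2-azatriene.

Common to the propyl member and the 3-chlorophenyl member is a five-membered carbon ring that holds C8 and C3. On the left-hand side of each reaction, a double bond joins C8 to C3. C3 bears the methyl carbon C5, which holds H5. C8 bears C1, which has one hydrogen and a formal negative charge. C1 is bonded to N4, which has a formal positive charge and a triple bond to C7. The right-hand side of each reaction is a neutral molecule. It has a new H5-C7 bond, and the H5-C5 bond is gone. C5-C3 rises to a double bond, which makes C5 a methylene end. C8-C1 rises to a double bond, and C3-C8 drops to a single bond. The link from N4 to C7 is drawn as a double bond, and the formal charges on N4 and C1 are gone. The one group that is changed is the group on C7: a propyl group in the propyl member, a 3-chlorophenyl group in the 3-chlorophenyl member. On both sides it sits directly on C7, an atom whose bonds change. The chlorine of the 3-chlorophenyl group stands further off, at the meta position of the benzene ring relative to the bond to C7.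

Neither the kind of energy nor the level changes: each number is an electronic reaction energy at B3LYP-D3(BJ)/def2-SVP; in the solvent model no structure is relaxed again: reactants and products stand as optimised in the gas phase; a difference of 1.0 kcal/mol or less is too close to call; above that, the lower reaction energy is the more negative or less positive one; both reaction energies are defined alike: the difference between the reactant and the product, each at its lowest located minimum, with the left-hand side subtracted.

In the gas phase the reaction energy of the propyl member is -20.0 kcal/mol and that of the 3-chlorophenyl member -22.2 kcal/mol, so that the 3-chlorophenyl member lies 2.2 kcal/mol lower.

The propyl member's reaction energy in a conductor-like polarizable continuum model of acetonitrile amounts to -19.9 kcal/mol, the 3-chlorophenyl member's to -22.5 kcal/mol; the difference comes to 2.6 kcal/mol, and the lower value belongs to the 3-chlorophenyl member.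

Subtracting the propyl member's reaction energy from the 3-chlorophenyl member's gives the energy of a formal exchange: the 3-chlorophenyl member's reaction forwards, the propyl member's backwards.

Putting the conductor-like model of acetonitrile in place of the gas phase shifts the propyl member's reaction energy by +0.1 kcal/mol and the 3-chlorophenyl member's by -0.3 kcal/mol; the difference was -2.2 kcal/mol and becomes -2.6 kcal/mol: a change of 0.4 kcal/mol.

Within the class (123 counted pairs from 113 reactions), 0.3 kcal/mol is the median size of a difference's change, 0.3 kcal/mol that of a reaction energy's shift; in eight pairs out of ten the change is 0.7 kcal/mol or less; a lower member can be named in the gas phase in 88 pairs: in the conductor-like model of acetonitrile the same member is lower in 78, the other in none, and the call is too close in 10; this pair was itself counted for the class.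

In the case of one more pair from this class, estimate the difference in the conductor-like model of acetonitrile by the one in the gas phase; eight times out of ten the two lie within 0.7 kcal/mol; in 78 of the 88 ranked pairs the lower member stays the same; in this class one reaction energy alone shifts no more than a difference changes: 0.3 kcal/mol against 0.3 kcal/mol in the median; the counts compare one setting with the other and give no verdict on the continuum model.

The rule, applied to this pair, misses by 0.4 kcal/mol, within the 0.7 kcal/mol allowed; the 3-chlorophenyl member stays the lower member, in the gas phase and in the conductor-like model of acetonitrile.

How often such an estimate holds was counted on some computed cases of the class; for further cases it may hold less often.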